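In `C/[C:4](=[C:3](\N)[CH:5]=O)[CH2:1]N>>N[CH2:1][CH:5]=O.C[C:4]#[C:3]N`, C1-C5 forms. C1-C4 breaks. C3-C5 breaks as well. C3-C4 is the bond that changes in order. What is called its class here: steps of two public data sets, computed anew, whose bonds form, break and change in order between the same elements and in the same pattern as this one's. The reactant is an open-chain alkene, and C3-C4 is its carbon-carbon double bond. C4 carries a methyl group and the methylene carbon C1, which in turn bears a primary amino group and two hydrogens. C3 carries a second amino group, attached directly to the alkene carbon, and the formyl carbon C5, which bears one hydrogen and a double bond to oxygen. As drawn, the methyl group on C4 and the amino group on C3 stand on one side of the double bond, and C1 and C5 stand on the other. C1 and C5 share no bond in the reactant: the chain between them runs through C4 and C3. The reactant holds no ring. The two amino groups, the methyl group, the oxygen and every hydrogen stay on the carbons that carry them, and none of their bonds changes. The reacting atoms are the four carbons C1, C3, C4 and C5, and at the saddle point they form a ring of four atoms. One molecule gives two. The new C1-C5 bond makes aminoacetaldehyde, in which C1 bears the amino group and C5 the formyl hydrogen and oxygen, and the other product is an alkyne in which C3-C4 is a triple bond, with the amino group on C3 and the methyl group on C4. Both barriers are electronic energies in the gas phase, counted from the minimum at the reactant end of the path, on geometries from B3LYP-D3(BJ)/def2-SVP. Between M06-2X/def2-TZVP and ωB97M-V/def2-TZVP this step's barrier moves by -0.2 kcal/mol: from 97.2 kcal/mol to 97.0 kcal/mol. The class's own record, 64 steps computed alike: a median move of -0.1 kcal/mol, eight of ten from -2.3 kcal/mol to +1.7 kcal/mol: this step lies inside that span. A small median move, -0.1 kcal/mol: what counts on a next step of this class computed alike is the allowance, 2.2 kcal/mol around the barrier at M06-2X/def2-TZVP with the median added: it held in eight of ten or more of these steps. For this step the sum is 97.1 kcal/mol and the barrier at ωB97M-V/def2-TZVP 97.0 kcal/mol: 0.1 kcal/mol apart, within the allowance; taken as it is, the barrier at M06-2X/def2-TZVP misses that at ωB97M-V/def2-TZVP by 0.2 kcal/mol; this step is itself among the 64 steps counted.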